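In `C[Si:1](C)(C)[O:6]/[CH:4]=[CH:5]\[CH:2]=[N:9]\C(F)F>>C[Si:1](C)(C)[N:9](C(F)F)/[CH:2]=[CH:5]\[CH:4]=[O:6]` the reacting silicon, Si1, carries three methyl groups and is bonded to O6, while N9 at the other end of the chain carries a difluoromethyl group. The step drawn here, read from left to right, is a 1,5-shift of a silyl group from oxygen to nitrogen. The reactant is an open chain of five atoms, O6, C4, C5, C2 and N9, with a silyl enol ether at the oxygen end and an imine at the nitrogen end; each of the three chain carbons bears one hydrogen. Reactant and product are isomers, and the step involves one molecule alone. At the silicon, O6-Si1 breaks and N9-Si1 forms. Along the chain, C5-C4 drops to a single bond, N9-C2 drops to a single bond, C2-C5 rises to a double bond and C4-O6 rises to a double bond. The product is an aldehyde at C4: O6 is now a carbonyl oxygen, and N9 now bears three single bonds, to Si1, to C2 and to the difluoromethyl carbon. The geometries come from B3LYP-D3(BJ)/def2-SVP; the barriers, electronic energies in the gas phase, count from the reactant at its lowest located minimum. This step's barrier reads 14.7 kcal/mol at B3LYP/def2-SVP and 12.7 kcal/mol at B3LYP-D3(BJ)/def2-SVP, a move by -2.0 kcal/mol. The class's own record, 64 steps computed alike: a median move of -1.5 kcal/mol, eight of ten from -4.2 kcal/mol to -0.7 kcal/mol: this step lies inside that span. A median move of -1.5 kcal/mol is less than the scatter around it: the allowance counts for more than the median; for a next step computed alike expect the barrier at B3LYP-D3(BJ)/def2-SVP within 2.7 kcal/mol of its barrier at B3LYP/def2-SVP plus the class's median: eight of ten or more of the counted steps lay inside. If nothing is added, this step's barrier at B3LYP/def2-SVP is 2.0 kcal/mol off the one at B3LYP-D3(BJ)/def2-SVP; adding the median gives 13.2 kcal/mol and leaves 0.5 kcal/mol: within the allowance. The 64 steps counted include this step.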